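Look first at what is drawn: `C=CC[N:9]=[N+:2]=[N-:1].CC(=O)[C:5](C)=[CH2:8]>>C=CC[N:9]1[N:2]=[N:1][CH2:8][C@:5]1(C)C(C)=O`. The azide `C=CC[N:9]=[N+:2]=[N-:1]` carries an allyl group on N9, and N1 is the far end of its chain of three nitrogens. In the alkene `[CH2:8]=[C:5](C)C(C)=O` the end C8 is a bare methylene, and C5 bears a methyl group and an acetyl group. N9-C5 forms and N1-C8 forms, which closes a ring of five atoms. The second reaction uses the same azide with the alkene `[CH2:8]=[C:5](C)S(C)(=O)=O`. The methyl group on C5 stays, and a methylsulfonyl group replaces the acetyl group. The one change sits directly on C5, an atom that gains a bond.

From these structures one would expect the acetyl carbonyl to conjugate with the double bond and bring the empty orbital of the alkene down in energy. The methylsulfonyl group should withdraw electrons mainly through its bonds and do that job less well. The forecaster argued that this tetrahedral group would hinder the approach of N9 to C5. The forecaster concluded that the acetyl member should have the lower barrier, and it guessed a figure for the gap between the two.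

The level is ωB97M-V/def2-TZVP//B3LYP-D3(BJ)/def2-SVP in the gas phase, the energies are given in electronic energy and a barrier is counted from the separated molecules, unless something else is named. The blind forecast that the acetyl member would have the lower barrier does not hold: the barrier in electronic energy above the separated molecules at ωB97M-V/def2-TZVP//B3LYP-D3(BJ)/def2-SVP in the gas phase for the acetyl member, 18.2 kcal/mol, is higher than that for the methylsulfonyl member, 16.2 kcal/mol. As for the size of the gap, the blind forecast of 2.0 kcal/mol for the gap by which the acetyl member would lie below the other, both barriers taken in electronic energy above the separated molecules at ωB97M-V/def2-TZVP//B3LYP-D3(BJ)/def2-SVP in the gas phase, came out 4.0 kcal/mol too large. Across the pair, the barrier in electronic energy above the separated molecules at ωB97M-V/def2-TZVP//B3LYP-D3(BJ)/def2-SVP in the gas phase of the methylsulfonyl member lies 2.0 kcal/mol below that of the acetyl member.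

Now the transition state of each member. In both members the reacting atoms form a ring of five atoms there, and in the acetyl member the carbonyl group is s-trans. The changed group sits on C5. The bond to look at next is N9-C5, which closes onto that carbon. In the calculation we find N9-C5 at 2.16 Å at the transition state of the acetyl member and N9-C5 at 2.13 Å at the transition state of the methylsulfonyl member. At the other end of the ring, N1-C8 at the transition state of the acetyl member, 2.06 Å, is longer than that bond at the transition state of the methylsulfonyl member, 2.02 Å. Inside each member, N9-C5 at the transition state of the acetyl member, 2.16 Å, is longer than N1-C8, 2.06 Å, and N1-C8 at the transition state of the methylsulfonyl member, 2.02 Å, is shorter than N9-C5, 2.13 Å.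

The next question is how far the two new bonds have come. By bond order is meant the Wiberg bond order in the IAO basis, at B3LYP-D3(BJ)/def2-SVP. The mean share of their change in bond order that the two forming bonds have made at the transition state of the acetyl member, 36%, and that at the transition state of the methylsulfonyl member, 39%, are about the same. On the position along the path, the transition state is early in both members. How evenly the two bonds change comes out as a synchronicity of 0.83 at the transition state of the acetyl member against a synchronicity of 0.88 at the transition state of the methylsulfonyl member.

Where the step ends, the reaction energy in electronic energy between the separate, relaxed molecules of the two sides at ωB97M-V/def2-TZVP//B3LYP-D3(BJ)/def2-SVP in the gas phase for the acetyl member, -28.4 kcal/mol, is higher than that for the methylsulfonyl member, -32.8 kcal/mol. For comparison, the barrier in electronic energy above the separated molecules at B3LYP-D3(BJ)/def2-SVP in the gas phase for the acetyl member, 10.7 kcal/mol, is higher than that for the methylsulfonyl member, 7.3 kcal/mol.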